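Which nitrogen of `C=C[N:4]=[N+:8]=[N-:3]` takes the carbon with the two methyl groups of `CC(C)O[CH:7]=[C:1](C)C`, N4 or N3?

The atoms have to be placed to begin with. In the azide, N4 carries the vinyl group, N8 stands in the middle of the chain and N3 is the terminal nitrogen. In the other molecule, C1 carries the two methyl groups and C7 carries one hydrogen and the oxygen of the isopropyl ether. A double bond joins C1 and C7. Each outer nitrogen can bond to either carbon, and that gives a fork with two branches.

One branch is drawn as `C=C[N:4]=[N+:8]=[N-:3].CC(C)O[CH:7]=[C:1](C)C>>C=C[N:4]1[N:8]=[N:3][C@@H:7](OC(C)C)[C:1]1(C)C`. Here N4-C1 forms and N3-C7 forms: this is the methyl-bearing carbon at substituted nitrogen path. The other branch is `C=C[N:4]=[N+:8]=[N-:3].CC(C)O[CH:7]=[C:1](C)C>>C=C[N:4]1[N:8]=[N:3][C:1](C)(C)[C@H:7]1OC(C)C`. Here N4-C7 forms and N3-C1 forms: this is the methyl-bearing carbon at terminal nitrogen path. What do the two branches share? Each makes two new bonds, each closes a ring of five atoms holding N4, N8, N3, C1 and C7, and in each C1-C7 drops to a single bond and N4-N8 drops to a single bond. They differ in the pairing, and so in where the two methyl groups and the ether oxygen stand on the ring.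

The drawn products leave the way there open. Bonds and charges come next, and by bond order is meant the Wiberg bond order in the IAO basis, by charge the IAO charge, at B3LYP-D3(BJ)/def2-SVP. Three things have to be known: how far each new bond has come at the transition state, what barrier each path has from the common zero, and what charges the reacting atoms carry at that point.

How long are the new bonds at the saddle points? One optimised structure has lengths of 2.21 Å for N4-C1 and 2.14 Å for N3-C7 at the transition state of the methyl-bearing carbon at substituted nitrogen path. The other has lengths of 2.32 Å for N4-C7 and 2.02 Å for N3-C1 at the transition state of the methyl-bearing carbon at terminal nitrogen path. Which of the two new bonds has come further on the branch with the methyl-bearing carbon at terminal nitrogen? N3-C1 is further along than N4-C7 at the transition state of the methyl-bearing carbon at terminal nitrogen path. How near do these saddle points stand to the starting molecules? The transition state is early in both paths.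

Heights are a separate matter. What barrier does each path have, counted from one zero? Energies enter here: unless the sentence names something else, read every energy as electronic energy at ωB97M-V/def2-TZVP on geometries from B3LYP-D3(BJ)/def2-SVP in the gas phase and every barrier as measured from the separated molecules. The calculation places the two paths side by side: going from the methyl-bearing carbon at substituted nitrogen path to the methyl-bearing carbon at terminal nitrogen path lowers the barrier in electronic energy above the separated molecules at ωB97M-V/def2-TZVP//B3LYP-D3(BJ)/def2-SVP in the gas phase by 3.7 kcal/mol, from 22.1 kcal/mol to 18.4 kcal/mol. Of the two, the methyl-bearing carbon at terminal nitrogen path is favoured over the methyl-bearing carbon at substituted nitrogen path, of the paths computed. What does the method that supplied the geometries give for these barriers? With that method, the barrier in electronic energy above the separated molecules at B3LYP-D3(BJ)/def2-SVP in the gas phase on the methyl-bearing carbon at substituted nitrogen path, 14.6 kcal/mol, is higher than that on the methyl-bearing carbon at terminal nitrogen path, 11.3 kcal/mol. And at the other end of each path, what do the relaxed products come to? In the calculation, the reaction energy in electronic energy between the separate, relaxed molecules of the two sides at ωB97M-V/def2-TZVP//B3LYP-D3(BJ)/def2-SVP in the gas phase on the methyl-bearing carbon at terminal nitrogen path, -35.0 kcal/mol, is lower than that on the methyl-bearing carbon at substituted nitrogen path, -30.8 kcal/mol.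

The energies leave open what differs inside the transition states. Charges are the next thing to ask about, atom by atom. On the carbons, one saddle point has a charge of 0.05 e on C1 at the transition state of the methyl-bearing carbon at substituted nitrogen path and a charge of 0.05 e on C7. The other has a charge of 0.12 e on C7 at the transition state of the methyl-bearing carbon at terminal nitrogen path and a charge of 0.01 e on C1. At the terminal nitrogen, the charge on N3 at the transition state of the methyl-bearing carbon at terminal nitrogen path, -0.17 e, is more positive than that at the transition state of the methyl-bearing carbon at substituted nitrogen path, -0.20 e. At the substituted nitrogen, the charge on N4 at the transition state of the methyl-bearing carbon at terminal nitrogen path, -0.26 e, is more negative than that at the transition state of the methyl-bearing carbon at substituted nitrogen path, -0.20 e. Does the barrier go along with the charge on N4 at the transition state?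

In this pair the lower barrier in electronic energy above the separated molecules at ωB97M-V/def2-TZVP//B3LYP-D3(BJ)/def2-SVP in the gas phase goes with the more negative charge on N4 at the transition state.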